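On seeing the two structures, the forecaster thought of a ring closure in which the three-atom chain of one molecule would add across the double bond of the other. It reasoned that both new bonds would be partly made at one and the same saddle point.

What can be read off the drawings comes next. The whole change is `CC(=O)[C:7]#[N+:5][O-:9].C[C:2](CO)=[CH2:6]>>CC(=O)[C:7]1=[N:5][O:9][CH2:6][C@@:2]1(C)CO`, and partner A is `CC(=O)[C:7]#[N+:5][O-:9]`, which bears N5, C7 and O9, and partner B is `[CH2:6]=[C:2](C)CO`, which bears C2 and C6. C7 carries an acetyl group and is joined to N5, which in turn is joined to O9. C2 carries a methyl group and a hydroxymethyl group, whereas C6 is a plain methylene end. C7-C2 forms and O9-C6 forms, so a ring closes, and in the product C2 has four carbon neighbours. The product ring, as drawn, has five members.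

How high would the climb be? The forecaster reasoned that the acetyl group would pull electron density out of the three-atom chain and would make C7 its electron-seeking end. It thought that the unsubstituted C6 should be the electron-offering end of the double bond. To the forecaster, the pairing of C7 with C2 and of O9 with C6 should therefore be the mismatched one. It also argued that the two groups already on C2 would leave scant room for the incoming C7. The forecaster concluded that both effects would push the barrier above what it thought usual for additions of this kind.

How long would the two new bonds be at the saddle point? The forecaster assumed that the carbon-carbon contact would ordinarily be the more advanced one. It reasoned that the groups on C2 would push C7 back, and that the mismatch would shift some of the bonding toward the open C6 end. The two distances were thus expected to come out almost equal.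

Where along the path would the saddle point lie? The forecaster judged that such distances, with the pi bonds expected to be only partly disturbed, would put it neither near the start nor near the end, and it guessed central.

Now the calculation, beginning with geometry. At the saddle point the reacting atoms form a ring of five atoms, and the structure has a single imaginary frequency of 355i cm-1. The optimised structure has C7-C2 measuring 2.31 Å at the transition state. For this carbon-carbon contact, the forecast of 2.28 Å for C7-C2 was 0.03 Å too short, which counts as a hit. The other contact appears with O9-C6 measuring 2.36 Å. The forecast of 2.30 Å for O9-C6 was 0.06 Å too short, which counts as a hit. For scale, the finished ring has C7-C2 measuring 1.52 Å at the product end of the path and O9-C6 measuring 1.45 Å.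

The energies need a convention: energies are given in electronic energy at ωB97M-V/def2-TZVP//B3LYP-D3(BJ)/def2-SVP in the gas phase, unless something else is named, and a barrier is counted from the complex of the two partners. A split into parts is available from the separated molecules: the 19.9 kcal/mol of electronic energy to distort partner A, the 7.8 kcal/mol of electronic energy to distort partner B and the electronic interaction energy of -23.2 kcal/mol between them add up to the barrier of 4.5 kcal/mol in electronic energy above the separated molecules at B3LYP-D3(BJ)/def2-SVP in the gas phase. Of the two shares, the electronic distortion energy of partner B at B3LYP-D3(BJ)/def2-SVP in the gas phase, 7.8 kcal/mol, is smaller than that of partner A, 19.9 kcal/mol. From the complex, the climb comes out as a barrier of 19.0 kcal/mol in electronic energy above the complex of the two partners at ωB97M-V/def2-TZVP//B3LYP-D3(BJ)/def2-SVP in the gas phase. On the height, the blind forecast of 16.0 kcal/mol for the barrier in electronic energy above the complex of the two partners at ωB97M-V/def2-TZVP//B3LYP-D3(BJ)/def2-SVP in the gas phase was 3.0 kcal/mol too low. Beyond the saddle point the calculation finds a reaction energy of -48.8 kcal/mol in electronic energy between the minima at the two ends of the path at ωB97M-V/def2-TZVP//B3LYP-D3(BJ)/def2-SVP in the gas phase.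

How far have the bonds come at the saddle point? A word on terms: by bond order is meant the Wiberg bond order in the IAO basis, by charge the IAO charge, at B3LYP-D3(BJ)/def2-SVP. The two new contacts show a bond order of 0.26 for C7-C2 at the transition state and a bond order of 0.21 for O9-C6. Among the old bonds there are a bond order of 2.00 for C7-N5, a bond order of 1.63 for C2-C6 and a bond order of 1.48 for N5-O9. On average the two forming bonds stand at 25% of their change in bond order, and along the path the bonds change in one stage. Regarding the place of the saddle point on the path, the blind forecast that the transition state would be central does not hold: this is an early transition state.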